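The diene `CS(=O)(=O)[C:8]([CH:4]=[CH2:9])=[CH2:7]` has two methylene ends, C7 and C9, and two inner carbons, C8 and C4. A methylsulfonyl group stands on C8, the neighbour of C7, with its sulfur bonded directly to that inner carbon. C4 carries a hydrogen and is the neighbour of C9. Neither end bears a substituent. The two ends of the diene therefore differ in what stands beside them.

The dienophile `O=C1NC(=O)[CH:1]=[CH:3]1` is a five-membered ring of four carbons and one nitrogen. Its alkene carbons, C1 and C3, are joined by the double bond, and each of them is bonded to a carbonyl carbon of the ring. The nitrogen bears a hydrogen and lies between the two carbonyl carbons. As drawn, C1 and C3 are alike.

Drawn in full, the reaction is `CS(=O)(=O)[C:8]([CH:4]=[CH2:9])=[CH2:7].O=C1NC(=O)[CH:1]=[CH:3]1>>CS(=O)(=O)[C:8]1=[CH:4][CH2:9][C@H:3]2C(=O)NC(=O)[C@H:1]2[CH2:7]1`. Two bonds form, C9-C3 and C7-C1. The new ring holds six atoms, C8, C4, C9, C3, C1 and C7, and it shares the edge between C3 and C1 with the dienophile's ring. C3-C1 drops to a single bond, C9-C4 drops to a single bond, C8-C7 drops to a single bond, and C4-C8 rises to a double bond.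

Both paths make these bonds and end at `CS(=O)(=O)[C:8]1=[CH:4][CH2:9][C@H:3]2C(=O)NC(=O)[C@H:1]2[CH2:7]1`. They differ by name alone in the drawing, and at each transition state the reacting atoms form a ring of six atoms. On the exo path the rest of the dienophile's ring, the ring that holds C3 and C1, points away from the diene's two inner carbons, C4 and C8. On the endo path that ring points towards them.

From these structures alone, the forecaster reasoned that the endo path would gain from contact between the dienophile's carbonyl groups and the diene. It reasoned that dipolar repulsion between the sulfonyl oxygens and the carbonyl oxygens would work against that gain. The forecaster expected that the exo path would avoid the repulsion and forgo the gain. The forecaster judged that the gain would outweigh the repulsion. It expected that the endo path would have the lower barrier, and that the repulsion would moderate the gap between the two barriers.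

The level here is ωB97M-V/def2-TZVP//B3LYP-D3(BJ)/def2-SVP in the gas phase and the kind of energy electronic energy, save where another is named; a barrier is measured from the separated molecules. The blind forecast that the endo path would have the lower barrier holds: the barrier in electronic energy above the separated molecules at ωB97M-V/def2-TZVP//B3LYP-D3(BJ)/def2-SVP in the gas phase on the exo path, 12.6 kcal/mol, is higher than that on the endo path, 11.5 kcal/mol. As for the size of the gap, the blind forecast of 1.8 kcal/mol for the gap by which the endo path would lie below the other, both barriers taken in electronic energy above the separated molecules at ωB97M-V/def2-TZVP//B3LYP-D3(BJ)/def2-SVP in the gas phase, came out 0.7 kcal/mol too large, which counts as a hit.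

The endo path is favoured over the exo path, of the paths computed. Put as a single figure, the barrier in electronic energy above the separated molecules at ωB97M-V/def2-TZVP//B3LYP-D3(BJ)/def2-SVP in the gas phase of the exo path lies 1.1 kcal/mol above that of the endo path. Turning to the product side, the reaction energy in electronic energy between the separate, relaxed molecules of the two sides at ωB97M-V/def2-TZVP//B3LYP-D3(BJ)/def2-SVP in the gas phase on the endo path, -54.8 kcal/mol, and that on the exo path, -54.8 kcal/mol, are about the same.

What sets the two saddle points apart is the next question. The bond orders are of Wiberg's kind, in the IAO basis and the charges are IAO charges, at B3LYP-D3(BJ)/def2-SVP. The transition state is early in both paths. On the balance between the two forming bonds, the synchronicity at the exo transition state, 0.94, is smaller than that at the endo transition state, 1.00. Read bond by bond, at the endo transition state, C9-C3 and C7-C1 are about equally far along. Several further quantities can be laid beside each other at the two saddle points, and the two paths are about the same in the mean share of their change in bond order that the two forming bonds have made, the charge on C9, the charge on C7, the charge on C3 and the charge on C1, all at the transition state.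

One further pair of barriers belongs beside these, and the barrier in electronic energy above the separated molecules at B3LYP-D3(BJ)/def2-SVP in the gas phase on the exo path, 6.1 kcal/mol, is higher than that on the endo path, 3.7 kcal/mol.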